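`CC(=O)[CH:7]=[N+:3]=[N-:1].CCC[C:8](C)=[CH2:6]`

In the diazo partner, C7 carries one hydrogen and an acetyl group and is bonded to N3, which is bonded to the terminal N1. In the alkene, C6 is a terminal methylene end, and C8 bears a methyl and a propyl group. The reaction as drawn is `CC(=O)[CH:7]=[N+:3]=[N-:1].CCC[C:8](C)=[CH2:6]>>CCC[C@:8]1(C)[N:1]=[N:3][C@H:7](C(C)=O)[CH2:6]1`. As drawn, from left to right, this step is a 1,3-dipolar cycloaddition of a diazo compound to an alkene. C7-C6 and N1-C8 are the two new bonds, and they close a five-membered ring of C6, C7, C8, N1 and N3. In the same step, C7-N3 drops to a single bond and C6-C8 drops to a single bond. The transition state in question is the one in which the acetyl carbonyl group is s-trans to the reacting C7-N3 double bond.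

The forecaster reasoned that the acetyl group should lower the frontier orbitals of the dipole. The forecaster judged the electronic match with an unactivated alkene to be only fair. It expected bonding to the fully substituted C8 to add to the barrier. The forecaster expected an exothermic step. It thought that the quaternary centre at C8 would cost some of that energy.

The setting, unless another is named: electronic energy, ωB97M-V/def2-TZVP//B3LYP-D3(BJ)/def2-SVP, the gas phase, with a barrier measured from the separated molecules. How high is the saddle point? The calculation arrives at a 19.8 kcal/mol barrier at ωB97M-V/def2-TZVP//B3LYP-D3(BJ)/def2-SVP in the gas phase, in electronic energy, above the separated molecules. The blind forecast of 18.0 kcal/mol for the barrier in electronic energy above the separated molecules at ωB97M-V/def2-TZVP//B3LYP-D3(BJ)/def2-SVP in the gas phase turned out 1.8 kcal/mol too low, which counts as a hit. The complex of the two partners is a starting point of its own, with a 23.7 kcal/mol barrier at ωB97M-V/def2-TZVP//B3LYP-D3(BJ)/def2-SVP in the gas phase, in electronic energy, above the complex of the two partners. The distance between the two zeros can also be read at the level of the geometry. Counted from the complex of the two partners the barrier in electronic energy at B3LYP-D3(BJ)/def2-SVP in the gas phase is 5.0 kcal/mol higher than counted from the separated molecules. The depth of the complex is no sharp number here: in a double-zeta basis close partners borrow each other's basis functions, and that lowers both the complex and the transition state by a few kcal/mol against the separated molecules.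

The level of theory is the next thing to vary. One set of structures, the saddle point and the minima on both sides as optimised at B3LYP-D3(BJ)/def2-SVP, gives a barrier in electronic energy above the separated molecules in the gas phase of 16.0 kcal/mol at B3LYP-D3(BJ)/def2-SVP, 19.2 kcal/mol at M06-2X/6-311+G(d,p), 22.0 kcal/mol at M06-2X/def2-TZVP, 19.6 kcal/mol at ωB97X-D/6-311+G(d,p) and 19.8 kcal/mol at ωB97M-V/def2-TZVP. Each further level can be set against the level of the geometry itself. From B3LYP-D3(BJ)/def2-SVP to M06-2X/6-311+G(d,p)//B3LYP-D3(BJ)/def2-SVP the barrier, counted from the separated molecules, rises by 3.2 kcal/mol; both barriers are in electronic energy in the gas phase. Likewise, from B3LYP-D3(BJ)/def2-SVP to M06-2X/def2-TZVP//B3LYP-D3(BJ)/def2-SVP the barrier, counted from the separated molecules, rises by 6.0 kcal/mol; both barriers are in electronic energy in the gas phase. Finally, from B3LYP-D3(BJ)/def2-SVP to ωB97X-D/6-311+G(d,p)//B3LYP-D3(BJ)/def2-SVP the barrier, counted from the separated molecules, rises by 3.6 kcal/mol; both barriers are in electronic energy in the gas phase.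

Where the step leads is the last question. The step comes with a -34.9 kcal/mol reaction energy at ωB97M-V/def2-TZVP//B3LYP-D3(BJ)/def2-SVP in the gas phase, in electronic energy, between the separate, relaxed molecules of the two sides. The blind forecast of -31.0 kcal/mol for the reaction energy in electronic energy between the separate, relaxed molecules of the two sides at ωB97M-V/def2-TZVP//B3LYP-D3(BJ)/def2-SVP in the gas phase turned out 3.9 kcal/mol too high. The path shows a -28.9 kcal/mol reaction energy at ωB97M-V/def2-TZVP//B3LYP-D3(BJ)/def2-SVP in the gas phase, in electronic energy, between the minima at the two ends of the path. Its ends also carry a -20.5 kcal/mol reaction energy at B3LYP-D3(BJ)/def2-SVP in the gas phase, in electronic energy, between the minima at the two ends of the path.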